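`C[Si](C)(C)C[C:5]1=[CH:7][C@H:8](C)[O:3]1>>C[Si](C)(C)C[C:5](/[CH:7]=[CH:8]/C)=[O:3]`

`C[C@@H:8]1[CH:7]=[C:5](C2CCCC2)[O:3]1>>C/[CH:8]=[CH:7]/[C:5](C1CCCC1)=[O:3]`

Read from left to right, both reactions drawn here are of one class: each is a four-electron ring opening of a 2H-oxete.

The single change between the two structures is the group on C5: the (trimethylsilyl)methyl member has a methylene carbon there, bearing the trimethylsilyl group, and the cyclopentyl member has a cyclopentyl ring, attached through one of its ring carbons. Note for later: each reactant is a four-membered ring with one oxygen and one carbon-carbon double bond. The connectivity is the same in both members. O3 is bonded to C5 and C8, C5 is double-bonded to C7, and C7 is bonded to C8, which carries a methyl group. In both reactions O3-C8 breaks, and no bond forms between atoms that were unbonded. The ring opens, O3-C5 rises to a double bond, C5-C7 drops to a single bond, and C7-C8 rises to a double bond. So the varied group sits on C5, which keeps both its ring neighbours, and it is next to O3, one end of the breaking bond. The products are open-chain enones: C5 is now a ketone carbon with O3 as its carbonyl oxygen, still carrying the varied group, and C7-C8 is a trans alkene ending in the methyl group.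

One set of geometries, from the gas phase, serves both media; all barriers here are electronic energies from one level, B3LYP-D3(BJ)/def2-SVP; both members' barriers are counted from the reactant at its lowest located minimum; at 1.0 kcal/mol or less a gap counts as too close to call.

In the gas phase one finds a barrier of 22.3 kcal/mol for the (trimethylsilyl)methyl member and of 24.0 kcal/mol for the cyclopentyl member; between the two lies a gap of 1.7 kcal/mol, the (trimethylsilyl)methyl member being the lower.

In a conductor-like polarizable continuum model of acetonitrile, the (trimethylsilyl)methyl member has a barrier of 20.9 kcal/mol and the cyclopentyl member one of 22.2 kcal/mol; the (trimethylsilyl)methyl member's is the lower by 1.3 kcal/mol.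

Going from the gas phase to the conductor-like model of acetonitrile, the barrier of the (trimethylsilyl)methyl member moves by -1.4 kcal/mol, that of the cyclopentyl member by -1.8 kcal/mol; with its sign, as the cyclopentyl member's barrier less the (trimethylsilyl)methyl member's, the gap reads +1.7 kcal/mol and then +1.3 kcal/mol: a move of 0.4 kcal/mol.

Over 368 counted pairs, made of 264 reactions of this class, the sizes of the moves have these medians: 1.8 kcal/mol for a barrier, 0.4 kcal/mol for a gap; for eight of ten gaps the move is 0.9 kcal/mol or less; the order that is called in the gas phase, in 296 pairs, stands in the conductor-like model of acetonitrile in 287, is turned round in none and is too close to call in 9; this pair is one of those counted.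

Where a further pair of the class comes in, what the gap is in the gas phase serves as the estimate in the conductor-like model of acetonitrile, and 0.9 kcal/mol is what eight of ten keep within; the barriers themselves move at least twice as far: 1.8 kcal/mol in the median against 0.4 kcal/mol; what is counted is how the change of medium carries through a pair, not the error of the continuum model.

For this pair the gap's move is 0.4 kcal/mol: within the 0.9 kcal/mol of eight in ten; the (trimethylsilyl)methyl member has the lower barrier in the gas phase and in the conductor-like model of acetonitrile alike: the order holds.

How often such an estimate holds was counted on some computed cases of the class; for further cases it may hold less often.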